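In `n1[c:6]c(N(C(=O)N2CCCc3c2nc(cc3)C=O)C[CH:7]=[CH2:1])ncc1C#N>>c1cc2c(N(C(N3c4[c:6](nc(C#N)cn4)[C@H:7](C3)[CH2:1])=O)CCC2)nc1C=O`, C6 is a ring carbon of a pyrazine ring and carries the unpaired electron. It is flanked by a ring nitrogen and by the ring carbon that bears the tertiary nitrogen. That nitrogen also carries a carbonyl group and an allyl group, whose inner carbon C7 is double-bonded to the terminal carbon C1. A cyano group sits on the same ring, on the carbon beyond the ring nitrogen next to C6. In kind, the step is an attack of an aryl radical on an allyl group that makes a five-membered ring. The new bond C7-C6 forms, C1-C7 becomes single, and the unpaired electron appears on C1.

The forecaster reasoned that an aryl radical should be very reactive because its unpaired electron occupies an in-plane orbital. It expected the new sigma bond to be much stronger than the pi bond lost, so the transition state should be early. The ring nitrogen and the cyano group were expected to make the radical more electrophilic. The forecaster judged that the main cost would lie in the geometry of the tether as it brings C7 toward the radical orbital. A reactant folded in advance would need little reorganisation, and the lost allyl rotations should add a small entropic penalty. The forming bond should be long at an early transition state, and the tether was thought to compress it slightly.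

The alkene bond appears as C1-C7 at 1.32 Å at the path's reactant end. How long are the two bonds at the saddle point? The calculation returns a C7-C6 distance of 2.24 Å at the transition state and C1-C7 at 1.35 Å at the saddle point. The forecast of 2.30 Å for C7-C6 ended up 0.06 Å too long. Subsequently come C7-C6 at 1.52 Å at the product end and C1-C7 at 1.48 Å in the path's last minimum.

For the energies, gas-phase free energy (Grimme's treatment of low modes, at 298 K and 1 atm) is meant, counted from the starting minimum. The origin of both geometries and energies is OrbMol v2, which is a neural network potential. How high is the climb? This step has a barrier of 5.3 kcal/mol. The blind guess of 6.5 kcal/mol for the barrier proved 1.2 kcal/mol too high. Its balance is a reaction energy of -28.9 kcal/mol, between the minima at either end. One initial conformer stands behind the barrier. The potential stands in for ωB97M-V/def2-TZVPD.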